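The forecaster could see the drawn structures, the list of bonds that change, and the question put to it. It could see no energy, no distance and no bond order from the calculation.

What do the structures say? The reactant `O=[C:5]1[O:8][C:3](=O)[O:9]1` is a ring of four atoms, in which two carbons and two oxygens alternate. Each ring carbon also carries an oxygen outside the ring. The whole step is `O=[C:5]1[O:8][C:3](=O)[O:9]1>>O=[C:5]=[O:9].O=[C:3]=[O:8]`. C5-O8 breaks and C3-O9 breaks. Two molecules of three atoms each are left. C5 keeps O9 and C3 keeps O8.

Where on the path would the transition state lie? The forecaster reasoned that the ring is an unhappy arrangement for its atoms and that the two product molecules are very stable. It expected a strong release of energy. It therefore expected a transition state that would come early, with the fragments still bent.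

How would the two breaking bonds share the work? The forecaster thought that a four-centre splitting should be disfavoured by its orbitals when both bonds go in equal measure. It expected one ring bond to stretch further than the other. C3-O9 was guessed to be the more stretched bond, and C5-O8 was expected to hold back.

How high would the barrier be? The forecaster argued that the disfavoured character of the four-centre process should keep the climb from vanishing. It also held that the release of energy should keep that climb from growing large.

Now the geometry. The ring begins with C5-O8 at 1.39 Å at the reactant end of the path and C3-O9 at 1.39 Å. At the saddle point the calculation gives C5-O8 at 1.71 Å and C3-O9 at 1.71 Å at the transition state. The motion across it has a single imaginary frequency of 629i cm-1, and C5-O8 makes up 50% of the stretching of the two breaking bonds in the imaginary mode.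

How far have the bonds gone? On the terms used, charges are IAO charges and bond orders are Wiberg bond orders in the IAO basis, at B3LYP-D3(BJ)/def2-SVP. The calculation finds a bond order of 0.47 for C5-O8 at the transition state and a bond order of 0.47 for C3-O9. The bonds that stay show a bond order of 1.36 for C5-O9 and a bond order of 1.36 for C3-O8. By this count the two breaking bonds have made 50% of their change in bond order on average. As for the sequence, along the path C3-O9 and C5-O8 change together, and the path has a single stage.

Does charge build up on the way? The calculation puts 0.68 e on C5 at the reactant end of the path and -0.35 e on O9. At the saddle point it puts 0.68 e on C5 at the transition state and -0.38 e on O9.

Next the energies. By convention, energies are given in electronic energy at ωB97M-V/def2-TZVP//B3LYP-D3(BJ)/def2-SVP in the gas phase, unless something else is named, and a barrier is counted from the minimum at the reactant end of the path. The calculation gives a barrier of 13.2 kcal/mol in electronic energy above the minimum at the reactant end of the path at ωB97M-V/def2-TZVP//B3LYP-D3(BJ)/def2-SVP in the gas phase. Across the whole step it gives a reaction energy of -42.2 kcal/mol in electronic energy between the minima at the two ends of the path at ωB97M-V/def2-TZVP//B3LYP-D3(BJ)/def2-SVP in the gas phase.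

The verdicts remain, guess by guess. On the place of the saddle point: the blind forecast that the transition state would be early does not hold: the transition state is central. On one ring bond: the blind forecast of 1.78 Å for C5-O8 at the transition state came out 0.07 Å too long, which counts as a hit. On the other ring bond: the forecast of 1.95 Å for C3-O9 came out 0.24 Å too long. On the climb: the blind forecast of 24.0 kcal/mol for the barrier in electronic energy above the minimum at the reactant end of the path at ωB97M-V/def2-TZVP//B3LYP-D3(BJ)/def2-SVP in the gas phase came out 10.8 kcal/mol too high.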